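What barrier does the step `C(N)c1ccc(cc1)-c1c([c:3]c(N2C(=O)O[C@@H](CO)C2)cc1)OC[CH:9]=[CH2:2]>>c1(ccc(-c2c3OC[C@@H:9]([c:3]3c(N3C[C@@H](OC3=O)CO)cc2)[CH2:2])cc1)CN` face, and how long is C9-C3 at its transition state? In the reactant C3 is a ring carbon with an open valence. It stands between the ring carbon that bears the nitrogen of the oxazolidinone and the ring carbon that bears the ether oxygen. That oxygen carries a methylene group, and the methylene group carries C9, the internal carbon of the alkene. C2 is the terminal carbon of that alkene. One bond forms, C9-C3, and C2-C9 becomes single. The new ring holds C3, C9, the methylene carbon, the ether oxygen and the ring carbon that bears it. In kind, the step is a five-membered ring closure by an aryl radical on an allyl group.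

The forecaster reasoned that this radical was very reactive because its unpaired electron sat in an in-plane orbital with high s character. The forecaster expected a strongly exothermic closure, so the transition state should be early. It reasoned that the short tether should cost some energy, since the allyl group had to rotate out of the ring plane. The forecaster thought an early transition state should leave the forming bond long; it reasoned that the tether would limit that length.

Now the geometry: the calculation gives C9-C3 at 2.26 Å at the transition state and a C2-C9 distance of 1.35 Å at the transition state. The reactant has C2-C9 measuring 1.32 Å at the reactant end of the path. The product has C9-C3 at 1.52 Å in the path's last minimum and a C2-C9 distance of 1.49 Å at the product end of the path. As for the forming bond, the blind forecast of 2.32 Å for C9-C3 at the transition state came out 0.06 Å too long.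

For the energies, barriers start from the path's first minimum, as gas-phase electronic energy. Behind both energies and geometries stands OrbMol v2 (a neural network potential). The step faces a barrier of 3.3 kcal/mol. The blind forecast of 6.0 kcal/mol for the barrier proved 2.7 kcal/mol too high. The ring closure comes with a -31.8 kcal/mol reaction energy from one end of the path to the other. The barrier is that of one starting conformer. The potential was fitted to ωB97M-V in def2-TZVPD.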